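How high is the barrier for `CCC[C:7]1=[C:3](Cl)[CH2:2][S:5](=O)(=O)[CH2:1]1>>CCC[C:7]([C:3](Cl)=[CH2:2])=[CH2:1].O=[S:5]=O`, and what does the transition state look like?

Seeing these structures, the forecaster thought that the ring would shed sulfur dioxide in one event. Both bonds to sulfur should break in that single event. The step drawn here, read from left to right, is a cheletropic loss of sulfur dioxide from a 3-sulfolene to a diene.

Let us read the drawing slowly, as you would at your desk. The ring has five atoms: C7, C3, C2, S5 and C1. C7 carries the propyl group and C3 carries the chlorine, and these two carbons share the ring double bond. C2 and C1 are methylene groups, each bonded to the sulfur, which also bears two oxygens. Now compare the two sides of the arrow. C1-S5 and C2-S5 both break, C2-C3 and C7-C1 rise to double bonds, and C3-C7 drops to a single bond.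

With that map in hand, we can follow the forecaster's reasoning. The forecaster reasoned that a stable diene and a very stable sulfur dioxide would pull the step forward. It reasoned that both bonds to sulfur would still have to stretch at once, and that this stretching would set the height of the barrier. The propyl group on C7 should act as a weak donor and ease the allylic character developing on its side. The chlorine on C3 should also help, by sharing its lone pairs with the neighbouring carbon. The forecaster concluded that both groups would bring the barrier slightly under that of the unsubstituted ring.

The forecaster expected the two bonds to stretch by similar amounts, with a small difference between them. C2-S5 should run somewhat ahead because the chlorine should help spread the developing allylic character. C1-S5 on the propyl side should trail slightly. The forecaster judged that this degree of stretching would place the transition state in the centre of the path.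

Now we can turn to the calculation, one question at a time. What follows is free energy (harmonic, 1 M) at ωB97M-V/def2-TZVP on geometries from B3LYP-D3(BJ)/def2-SVP in the gas phase wherever nothing else is named, with each barrier counted from the reactant at its lowest located minimum. For the loss of sulfur dioxide from this ring, the calculation gives a barrier of 32.6 kcal/mol in free energy (harmonic, 1 M) above the reactant at its lowest located minimum at ωB97M-V/def2-TZVP//B3LYP-D3(BJ)/def2-SVP in the gas phase. The blind forecast of 32.0 kcal/mol for the barrier in free energy (harmonic, 1 M) above the reactant at its lowest located minimum at ωB97M-V/def2-TZVP//B3LYP-D3(BJ)/def2-SVP in the gas phase was 0.6 kcal/mol too low, which counts as a hit. For the two sides of the equation, the computed balance is a reaction energy in free energy (harmonic, 1 M) between the separate, relaxed molecules of the two sides at ωB97M-V/def2-TZVP//B3LYP-D3(BJ)/def2-SVP in the gas phase that comes to 4.3 kcal/mol.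

Next come the two bonds to sulfur, one at a time. C2-S5 is the bond beside the chlorine-bearing carbon. The optimised structures give C2-S5 at 1.84 Å at the reactant end of the path and C2-S5 at 2.21 Å at the transition state. The forecast of 2.36 Å for C2-S5 was 0.15 Å too long, which counts as a hit. C1-S5 is the bond on the propyl side. Here the optimised structures give C1-S5 at 1.84 Å at the reactant end of the path and C1-S5 at 2.42 Å at the transition state. The forecast of 2.28 Å for C1-S5 was 0.14 Å too short, which counts as a hit.

Lengths are one way to look at these bonds, and electrons are another. The charges are IAO charges and the bond orders are of Wiberg's kind, in the IAO basis, at B3LYP-D3(BJ)/def2-SVP. The bond order of C1-S5 at the transition state, 0.29, is smaller than that of C2-S5, 0.40. Along the carbon skeleton, the three bonds whose order changes show a bond order of 1.33 for C2-C3 at the transition state, a bond order of 1.40 for C7-C1 and a bond order of 1.40 for C3-C7. The sulfur atom shows a charge of 1.92 e on S5 at the reactant end of the path and then a charge of 1.52 e on S5 at the transition state. Its neighbour C2 shows a charge of -0.44 e on C2 at the reactant end of the path and then a charge of -0.36 e on C2 at the transition state. Its other neighbour C1 shows a charge of -0.44 e on C1 at the reactant end of the path and then a charge of -0.31 e on C1 at the transition state.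

That brings us to your second question, the look of the saddle point. The path runs in one stage. How far have the bonds come? C2-S5 stands at 48% of its change in bond order at the transition state, and C1-S5 stands at 61% of its change in bond order. The forecast that C2-S5 would run ahead does not hold: C1-S5 leads. The two breaking bonds have made 55% of their change in bond order on average. The blind forecast that the transition state would be central holds: this is a central transition state.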